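How high is the barrier when these two molecules meet, and how far along is the transition state in `COC(=O)[N-:1][N+:3](C)=[CH2:5].CO/[CH:6]=[CH:7]/C>>COC(=O)[N:1]1[N:3](C)[CH2:5][C@@H:7](C)[C@@H:6]1OC`?

The forecaster reasoned from the methoxy group on the alkene, which should polarise the double bond strongly. It reasoned that C6 would be the electron-poor end of that bond and that C7 would hold the highest occupied orbital density. The forecaster expected C7 to push into C5, the positive end of the other molecule. It expected N1, the negative end, to close onto C6 with a delay. C5-C7 should then be considerably more advanced at the transition state, and the other bond should still be quite long. The forecaster concluded that the transition state should be early, with the ring still far from closed. The forecaster expected a modest electronic barrier. It reasoned that bringing two molecules together would cost a large entropic penalty, and that the free-energy barrier should stand well above the electronic one.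

Before we test any of that, let us read the drawing slowly, atom by atom.

As drawn, from left to right, this step is a 1,3-dipolar cycloaddition of an azomethine imine to an alkene.

Partner A is `[CH2:5]=[N+:3](C)[N-:1]C(=O)OC`, which bears N1, N3 and C5, and partner B is `C/[CH:7]=[CH:6]/OC`, which bears C6 and C7. In partner A, N1 carries the ester group, N3 carries a methyl group, and C5 is a methylene end joined to N3 by a double bond. In partner B, C6 carries the methoxy group, C7 carries a methyl group, and the two are joined by a double bond. Two bonds form: C5-C7 and N1-C6. As drawn, C5-N3 drops to a single bond, and C7-C6 drops to a single bond as well. The product as drawn holds a ring of five atoms. The transition state we are looking at has the endo shape, with methyl as the reference group. Your question now comes down to where along these changes the saddle point falls, and what it costs to get there.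

Let us take the geometry before any energy. The saddle point has a single imaginary frequency of 256i cm-1, and the path runs in one stage. Start with the new carbon-carbon contact. The optimised structure has C5-C7 at 2.19 Å at the transition state. The forecast of 2.15 Å for C5-C7 turned out 0.04 Å too short, which counts as a hit. For scale, the finished bond appears as C5-C7 at 1.54 Å at the product end of the path. Now go to the contact between nitrogen and carbon. Here the saddle point shows N1-C6 at 2.47 Å at the transition state. The forecast of 2.55 Å for N1-C6 turned out 0.08 Å too long, which counts as a hit. The closed ring has N1-C6 at 1.46 Å at the product end of the path.

Bond orders give us a second view of the same geometry, and they cover the bonds that are changing in the old framework too. The charges are IAO charges and the bond orders are of Wiberg's kind, in the IAO basis, at B3LYP-D3(BJ)/def2-SVP. The two new bonds come in with C5-C7 with a bond order of 0.35 at the transition state and N1-C6 with a bond order of 0.17. Beside them stand C5-N3 with a bond order of 1.41 and C7-C6 with a bond order of 1.48. Expressed as progress, C5-C7 stands at 34% of its change in bond order, and N1-C6 stands at 15% of its change in bond order. On average the two forming bonds stand at 24% of their change in bond order. The blind forecast that the transition state would be early holds: the saddle point is early.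

Now look at the motion across the saddle point. Of the stretching of the two forming bonds in the imaginary mode, C5-C7 makes up 88%. What about charge moving between the two molecules? Partner B has given up 0.16 e of charge at the transition state, and partner A has taken up 0.16 e of charge at the transition state.

That leaves the energies, which we have kept back until now. What follows is free energy (low modes after Grimme, 1 M) at ωB97M-V/def2-TZVP on geometries from B3LYP-D3(BJ)/def2-SVP in the gas phase, with each barrier counted from the separated molecules, wherever nothing else is named. Which pair of orbitals lies closest across the two partners? The gap from the HOMO of partner A to the LUMO of partner B at B3LYP-D3(BJ)/def2-SVP, 6.9 eV, is larger than the gap from the HOMO of partner B to the LUMO of partner A at B3LYP-D3(BJ)/def2-SVP, 4.1 eV. Both partners must also change shape to reach the saddle point, and that has a price. The electronic distortion energy of partner B at B3LYP-D3(BJ)/def2-SVP in the gas phase, 8.2 kcal/mol, is smaller than that of partner A, 14.1 kcal/mol. Set against that cost is an electronic interaction energy of -22.4 kcal/mol between the two distorted partners at the transition state at B3LYP-D3(BJ)/def2-SVP in the gas phase. Over the whole step the calculation arrives at a reaction energy that comes to -39.4 kcal/mol between the separate, relaxed molecules of the two sides, in free energy (low modes after Grimme, 1 M) at ωB97M-V/def2-TZVP//B3LYP-D3(BJ)/def2-SVP in the gas phase. Finally, the height you asked about: the step has to pass a barrier that comes to 18.6 kcal/mol above the separated molecules, in free energy (low modes after Grimme, 1 M) at ωB97M-V/def2-TZVP//B3LYP-D3(BJ)/def2-SVP in the gas phase. The blind forecast of 22.0 kcal/mol for the barrier in free energy (low modes after Grimme, 1 M) above the separated molecules at ωB97M-V/def2-TZVP//B3LYP-D3(BJ)/def2-SVP in the gas phase turned out 3.4 kcal/mol too high.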